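`c1cc([C@:11]23[CH:9]=[CH:7][C@H:2]([CH:10]=[CH:8]2)[CH2:5][CH2:6]3)ccn1`

The bridgehead C11 of the reactant carries a pyridine ring, attached through the ring carbon para to the nitrogen, and the other bridgehead, C2, carries one hydrogen. C5 and C6 are methylene carbons, with C5 bonded to C2 and C6 bonded to C11. The step as drawn is `c1cc([C@:11]23[CH:9]=[CH:7][C@H:2]([CH:10]=[CH:8]2)[CH2:5][CH2:6]3)ccn1>>c1cc(-[c:11]2[cH:9][cH:7][cH:2][cH:10][cH:8]2)ccn1.[CH2:5]=[CH2:6]`. The step drawn here, read from left to right, is a retro-Diels-Alder loss of an alkene from a bicyclooctadiene to an arene. The reactant is one bicyclic molecule with three bridges between C11 and C2: the saturated C5-C6 bridge and two unsaturated bridges, whose double bonds are C9-C7 and C10-C8. The product side holds two molecules, ethene and a pyridine ring bearing a phenyl ring. Two single bonds break, C11-C6 and C2-C5. No bond forms between atoms that are unbonded in the reactant. The two methylene carbons become ethene, in which C5-C6 rises to a double bond. The six carbons C11, C9, C7, C2, C10 and C8 become the phenyl ring. Within that ring, C11-C9, C11-C8, C7-C2 and C2-C10, drawn single in the reactant, gain double-bond character, while C9-C7 and C10-C8, drawn double in the reactant, become benzene ring bonds. Both reaction energies are differences between the separate, relaxed molecules of the two sides, product side less reactant side; throughout this class one molecule becomes two; the geometries, the harmonic frequencies and the energies all come from one level, B3LYP-D3(BJ)/def2-SVP in the gas phase. This step's reaction energy: -7.0 kcal/mol in electronic energy, -11.1 kcal/mol with zero-point energy; the correction is -4.1 kcal/mol. Every vibration keeps some energy even at absolute zero, its zero-point energy; one molecule ends as two, so some vibrations have turned into free motion, and the product side holds less zero-point energy. Across all classes, over 8,144 computed steps in which one molecule becomes two (none larger than 24 non-hydrogen atoms), around a median of -3.8 kcal/mol, four in five of the corrections lie from -5.0 kcal/mol to -2.4 kcal/mol; a step of an unknown class can go by this: take 3.8 kcal/mol off its electronic reaction energy, give or take 1.4 kcal/mol. Set apart as this class, 149 counted steps show a median correction of -4.4 kcal/mol, with -4.9 kcal/mol to -3.6 kcal/mol for four in five; the step told here stands inside that range. The class's rule gives a further step's reaction energy with zero-point energy as its electronic reaction energy less 4.4 kcal/mol, give or take 0.8 kcal/mol, as far as that range reaches from the median; what the margin covers is the correction's spread, not the error of a reaction energy. For this step the coarser estimate is -10.8 kcal/mol, the computed value -11.1 kcal/mol: 0.3 kcal/mol away, inside the coarser rule's margin of 1.4 kcal/mol. Worked with the class's median, -7.0 kcal/mol less 4.4 kcal/mol comes to -11.4 kcal/mol, 0.3 kcal/mol from the computed -11.1 kcal/mol, inside the class's margin of 0.8 kcal/mol; of the two rules neither lands nearer.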